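Start with the drawing: `C[C:3](CCC#N)([CH3:4])[N+:1](=[O:6])[O-:5]>>C[C:3](CCC#N)=[CH2:4].[N:1](=[O:6])[OH:5]`. C3 carries the nitro nitrogen N1, a plain methyl group, a chain of two methylene groups ending in the cyano group, and the methyl carbon C4, which holds H4. N1 bears the formal plus charge, O5 the formal minus charge, and O6 is doubly bonded to N1. Across the arrow, C3-N1 breaks, H4-C4 breaks and H4-O5 forms, while C4-C3 rises to a double bond. The products are the alkene `C=C(C)CCC#N` and nitrous acid `O=NO`.

As drawn, from left to right, this step is a five-centre loss of nitrous acid from a nitroalkane.

How high is the saddle point of this step, and which of several numbers gets to be called the barrier? How far do those numbers spread when the kind of energy, the level or the medium changes?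

Unless something else is named, barriers are counted from the reactant at its lowest located minimum and given in electronic energy, in the gas phase, at ωB97M-V/def2-TZVP//B3LYP-D3(BJ)/def2-SVP. The step has a barrier of 45.7 kcal/mol in electronic energy above the reactant at its lowest located minimum at ωB97M-V/def2-TZVP//B3LYP-D3(BJ)/def2-SVP in the gas phase.

Now the kinds of energy, one at a time. Zero-point energy comes in next, and the step has a barrier of 40.7 kcal/mol in electronic energy with zero-point energy above the reactant at its lowest located minimum at ωB97M-V/def2-TZVP//B3LYP-D3(BJ)/def2-SVP in the gas phase. Enthalpy comes with a barrier of 40.9 kcal/mol in enthalpy above the reactant at its lowest located minimum at ωB97M-V/def2-TZVP//B3LYP-D3(BJ)/def2-SVP in the gas phase. The free energy of activation is the free-energy difference between the saddle point and the reactant, the quantity that enters a rate through transition state theory. Free energy itself arrives at a barrier of 40.1 kcal/mol in free energy (harmonic, 1 atm) above the reactant at its lowest located minimum at ωB97M-V/def2-TZVP//B3LYP-D3(BJ)/def2-SVP in the gas phase. Treating the low modes differently gives a barrier of 40.1 kcal/mol in free energy (low modes after Grimme, 1 atm) above the reactant at its lowest located minimum at ωB97M-V/def2-TZVP//B3LYP-D3(BJ)/def2-SVP in the gas phase. Changing the standard state gives a barrier of 40.1 kcal/mol in free energy (harmonic, 1 M) above the reactant at its lowest located minimum at ωB97M-V/def2-TZVP//B3LYP-D3(BJ)/def2-SVP in the gas phase. With both changes in place, the step has a barrier of 40.1 kcal/mol in free energy (low modes after Grimme, 1 M) above the reactant at its lowest located minimum at ωB97M-V/def2-TZVP//B3LYP-D3(BJ)/def2-SVP in the gas phase.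

Now the same geometries, other levels. With the saddle point and the minima on both sides kept as optimised at B3LYP-D3(BJ)/def2-SVP, the barrier in electronic energy above the reactant at its lowest located minimum in the gas phase comes to 43.0 kcal/mol at B3LYP-D3(BJ)/def2-SVP, 40.7 kcal/mol at B3LYP-D3(BJ)/def2-TZVP, 47.3 kcal/mol at M06-2X/def2-TZVP, 45.7 kcal/mol at ωB97X-D/6-311+G(d,p) and 45.7 kcal/mol at ωB97M-V/def2-TZVP. Staying with one functional, set against B3LYP-D3(BJ)/def2-SVP, B3LYP-D3(BJ)/def2-TZVP//B3LYP-D3(BJ)/def2-SVP lowers the barrier, counted from the reactant at its lowest located minimum, by 2.3 kcal/mol; both barriers are in electronic energy in the gas phase. With another functional, set against B3LYP-D3(BJ)/def2-SVP, M06-2X/def2-TZVP//B3LYP-D3(BJ)/def2-SVP raises the barrier, counted from the reactant at its lowest located minimum, by 4.3 kcal/mol; both barriers are in electronic energy in the gas phase. For the remaining level, set against B3LYP-D3(BJ)/def2-SVP, ωB97X-D/6-311+G(d,p)//B3LYP-D3(BJ)/def2-SVP raises the barrier, counted from the reactant at its lowest located minimum, by 2.7 kcal/mol; both barriers are in electronic energy in the gas phase.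

What does a continuum medium do to this barrier? In the polar case, the barrier, counted from the reactant at its lowest located minimum, moves by 0.9 kcal/mol on the way from the gas phase into a conductor-like polarizable continuum model of acetonitrile, at B3LYP-D3(BJ)/def2-SVP, in electronic energy: the two values count as about the same. With the other model of that solvent, the barrier, counted from the reactant at its lowest located minimum, moves by 0.9 kcal/mol on the way from the gas phase into the SMD (solvation model based on density) continuum model of acetonitrile, at B3LYP-D3(BJ)/def2-SVP, in electronic energy: the two values count as about the same. Switching solvent, the barrier, counted from the reactant at its lowest located minimum, moves by 0.4 kcal/mol on the way from the gas phase into a conductor-like polarizable continuum model of toluene, at B3LYP-D3(BJ)/def2-SVP, in electronic energy: the two values count as about the same. And with its second model, the barrier, counted from the reactant at its lowest located minimum, moves by 0.5 kcal/mol on the way from the gas phase into the SMD (solvation model based on density) continuum model of toluene, at B3LYP-D3(BJ)/def2-SVP, in electronic energy: the two values count as about the same.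

Now where the step leads. The step has a reaction energy of 15.1 kcal/mol in electronic energy between the minima at the two ends of the path at ωB97M-V/def2-TZVP//B3LYP-D3(BJ)/def2-SVP in the gas phase. The step also has a reaction energy of 19.2 kcal/mol in electronic energy between the minima at the two ends of the path at B3LYP-D3(BJ)/def2-SVP in the gas phase.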